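This case is best approached from its drawing: `COc1ccc(/[CH:2]=[CH:8]\[CH2:3][SiH3:6])cc1>>COc1ccc([C@@H:2]([CH:8]=[CH2:3])[SiH3:6])cc1`. In the reactant, `COc1ccc(/[CH:2]=[CH:8]\[CH2:3][SiH3:6])cc1`, Si6 carries three hydrogens, and this silyl group is attached to C3, a methylene carbon. C3 is joined to C8, and C8 is joined by a double bond to C2. C2 carries the benzene ring, and that ring has a methoxy group in the position opposite C2. In the product, `[CH2:3]=[CH:8][C@@H:2]([SiH3:6])c1ccc(OC)cc1`, the silyl group stands on C2. That carbon now bears silicon, the ring, C8 and one hydrogen, four different groups, drawn with a defined configuration. C8 and C3 make up a terminal vinyl group.

Read across the arrow, the drawing asks for these changes. Si6-C2 forms and Si6-C3 breaks. C8-C2 drops to a single bond, and C3-C8 rises to a double bond. Silicon thus passes from one end of the three-carbon chain to the other, and the carbon that receives it is the one carrying the ring. No hydrogen changes its carbon as drawn: C2, C8 and C3 keep one, one and two, and Si6 keeps its three. As drawn, from left to right, this step is a 1,3-silyl shift of an allylsilane.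

What the drawing leaves open lies along the path that joins the two structures: how high that path runs, where its transition state stands, and how the two bonds at Si6 divide the change between them. Energies are given in electronic energy at B3LYP-D3(BJ)/def2-SVP in the gas phase, unless something else is named, and a barrier is counted from the minimum at the reactant end of the path. The bond orders are of Wiberg's kind, in the IAO basis.

Where does the transition state lie? The transition state comes at 45% of the stretch of the path in which the bonds change. Judged by how far the bond changes have come at the transition state, 49% on average (under 40% early, over 60% late), the transition state is central; the per cent of the stretch says where it lies on the way, which is another measure. At the transition state, Si6-C3 is further along than Si6-C2.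

How high is that saddle point? In the calculation the climb comes out as a barrier in electronic energy above the minimum at the reactant end of the path at B3LYP-D3(BJ)/def2-SVP in the gas phase that comes to 47.8 kcal/mol. Beside that value stands a barrier in electronic energy above the minimum at the reactant end of the path at ωB97M-V/def2-TZVP//B3LYP-D3(BJ)/def2-SVP in the gas phase that comes to 48.3 kcal/mol.

Next, the atoms to look at are Si6, C2 and C3, the silicon and its two carbon partners. At 51% of the stretch of the path in which the bonds change the electronic energy at B3LYP-D3(BJ)/def2-SVP in the gas phase is 47.2 kcal/mol above the minimum at the reactant end of the path, with Si6-C2 at 2.34 Å (bond order 0.30), Si6-C3 at 2.48 Å (0.15).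

Do Si6-C3 and Si6-C2 change together, or one after the other? Along the path Si6-C3 changes before Si6-C2. Si6-C3 reaches half of its change at 31% of the stretch of the path in which the bonds change, and Si6-C2 reaches half of its change at 60% of that stretch.

Then attention turns to C2 and its bond to Si6. At 99% of the stretch of the path in which the bonds change the electronic energy at B3LYP-D3(BJ)/def2-SVP in the gas phase is 15.3 kcal/mol above the minimum at the reactant end of the path, with Si6-C2 at 1.95 Å (bond order 0.83), Si6-C3 at 2.95 Å (0.04). At 99% of that stretch the path is not yet at its end: the energy there lies 10.9 kcal/mol above the minimum at the product end of the path. For the step as a whole, the calculation arrives at a reaction energy in electronic energy between the minima at the two ends of the path at B3LYP-D3(BJ)/def2-SVP in the gas phase that comes to 4.4 kcal/mol.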